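Look first at the bonds that form and break in this step:

`[Rh+2:6]<-1<-2<-3<-4(<-[n:4]5c(Cl)cccc5-c5[cH:3]c6CCCCn6n5)([O:5]C(C(C)(C)C)=[O:1])<-[c-]5(C)[c]4(C)[c]3(C)[c]2(C)[c]15C>>[Rh+2:6]<-1<-2<-3<-45(<-[c]6([c]4([c-]3([c]1(C)[c]26C)C)C)C)(<-[O:5]=C([OH:1])C(C)(C)C)<-[n:4]1c(cccc1Cl)-c1[c:3]5c2n(n1)CCCC2`

As drawn, Rh6-C3 and H3-O1 form, and C3-H3 breaks. What happens here is a carbon-hydrogen cleavage at rhodium in which a bound carboxylate takes the hydrogen. The ligands on Rh6 at the start include pentamethylcyclopentadienyl and pivalate. Alongside those two sits a third ligand, held through N4, a pyridine nitrogen. That pyridine carries a chlorine on the ring carbon at one side of N4 and a pyrazole ring on the carbon at the other side. The pyrazole is fused to a six-membered saturated ring, and C3 is the one pyrazole carbon that bears a hydrogen, H3. The pivalate sits on Rh6 through O5, and O1 is its carbonyl oxygen. In the end drawing, O1 carries the former H3, O5 is the carbonyl oxygen, and the pivalic acid stays on the metal. N4 and C3 now close a five-membered ring with Rh6. OrbMol v2 (a neural network potential) provided structures and energies.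

The drawing leaves several things open. How far along is each bond at the saddle point? Does H3 travel in line from C3 to O1? Does O5 keep its hold on Rh6 while O1 takes H3? Does the ring at N4 already take shape at the transition state? What does the passage cost, and where does it end?

Take the shape first. At the start C3 touches Rh6, though no bond is drawn. C3-H3 is 1.08 Å at the start and 1.32 Å in the transition state. At the saddle point Rh6-C3 comes to 2.18 Å; it is 2.45 Å at the start and 2.04 Å at the end. H3-O1 runs from 1.29 Å in the transition state to 0.99 Å at the end. The angle C3-H3-O1 is 176° in the transition structure. Rh6-O5 is 2.05 Å at the start, 2.09 Å in the transition state and 2.16 Å at the end. At the transition state the angle O5-Rh6-C3 comes to 96°. The angle N4-Rh6-C3 is 77° at the saddle and 78° at the end.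

Now the energies. OrbMol v2 was fitted to ωB97M-V/def2-TZVPD; a small network taught at that level on similar steps corrected the electronic energies. The start is the form with one carboxylate arm free, and the cost of getting there from the chelate is not counted. The measure is gas-phase electronic energy, from the starting form. The step crosses a saddle point 7.0 kcal/mol above the start. The barrier is that of a single initial conformer. The end lies 4.2 kcal/mol below the start. The electronic energies contain no zero-point energy, and a hydrogen moves in this step. The complex is a singly charged cation, taken without a counterion. This is one step of the cycle, from a complex taken as already formed.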